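What happens to the barrier of this azide cycloaddition when the methoxy group on the alkyne is replaced by a dimethoxyboryl group?

Let us start with what the drawings show. The methoxy member is `CS(=O)(=O)[N:1]=[N+:6]=[N-:5].CO[C:4]#[CH:9]>>CO[c:4]1[n:5][n:6][n:1](S(C)(=O)=O)[cH:9]1`, and the dimethoxyboryl member is `CS(=O)(=O)[N:1]=[N+:6]=[N-:5].COB(OC)[C:4]#[CH:9]>>COB(OC)[c:4]1[n:5][n:6][n:1](S(C)(=O)=O)[cH:9]1`. The azide is the same in both: N1 carries the sulfonyl group, N6 is the central nitrogen and N5 is the terminal one. On the alkyne, C9 carries a hydrogen and C4 carries the group that varies. Two bonds form, N1-C9 and N5-C4. The change therefore sits directly on a reacting atom: C4 is bonded to oxygen in one member and to boron in the other.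

Now, what might one foresee from that alone? From the structures one would expect the sulfonyl group to drain electron density from the azide and to make N5 its electrophilic end. The forecaster reasoned that the oxygen lone pair of the methoxy group would push density onto C9 and would leave C4 electron-poor. In the methoxy member N5 would then meet an electron-poor carbon, and the polarity of the partners would be mismatched. The forecaster reasoned that the empty boron orbital would pull density the other way and leave C4 comparatively electron-rich. That should give matched polarity along the forming bonds, and the empty orbital should also offer N5 a stabilizing contact. The forecaster assumed that the methoxy groups on boron would temper these effects. The forecaster concluded that the dimethoxyboryl member would have the lower barrier by a limited margin.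

Unless the sentence names something else, read every energy as electronic energy at ωB97M-V/def2-TZVP on geometries from B3LYP-D3(BJ)/def2-SVP in the gas phase and every barrier as measured from the separated molecules. The blind forecast that the dimethoxyboryl member would have the lower barrier holds: the barrier in electronic energy above the separated molecules at ωB97M-V/def2-TZVP//B3LYP-D3(BJ)/def2-SVP in the gas phase for the methoxy member, 22.6 kcal/mol, is higher than that for the dimethoxyboryl member, 17.4 kcal/mol. On the size of the gap, the blind forecast of 2.0 kcal/mol for the gap by which the dimethoxyboryl member would lie below the other, both barriers taken in electronic energy above the separated molecules at ωB97M-V/def2-TZVP//B3LYP-D3(BJ)/def2-SVP in the gas phase, came out 3.2 kcal/mol too small. Put directly, the barrier in electronic energy above the separated molecules at ωB97M-V/def2-TZVP//B3LYP-D3(BJ)/def2-SVP in the gas phase of the methoxy member lies 5.2 kcal/mol above that of the dimethoxyboryl member.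

Let us now look at each transition state, with one note on terms: by bond order is meant the Wiberg bond order in the IAO basis, by charge the IAO charge, at B3LYP-D3(BJ)/def2-SVP. The transition state is early in both members. The group stands on C4, so start with the bond that closes on that atom. N5-C4 at the transition state of the methoxy member, 2.29 Å, is longer than that bond at the transition state of the dimethoxyboryl member, 2.25 Å. At the other end of the alkyne, C9 carries only its hydrogen, and here N1-C9 at the transition state of the methoxy member, 2.18 Å, is longer than that bond at the transition state of the dimethoxyboryl member, 2.08 Å. Within each member, N5-C4 at the transition state of the methoxy member, 2.29 Å, is longer than N1-C9, 2.18 Å, and N5-C4 at the transition state of the dimethoxyboryl member, 2.25 Å, is longer than N1-C9, 2.08 Å. N1-C9 and N5-C4 are about equally far along at the transition state of the methoxy member, and at the transition state of the dimethoxyboryl member, N1-C9 and N5-C4 are about equally far along.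

What about the reacting atoms themselves? On the atom that bears the group, the charge on C4 at the transition state of the dimethoxyboryl member, -0.17 e, is more negative than that at the transition state of the methoxy member, 0.13 e. At its neighbour, the charge on C9 at the transition state of the methoxy member, -0.26 e, is more negative than that at the transition state of the dimethoxyboryl member, -0.14 e. Turning to the azide ends, the charge on N5 at the transition state of the methoxy member, -0.14 e, is more negative than that at the transition state of the dimethoxyboryl member, -0.10 e, and the charge on N1 at the transition state of the dimethoxyboryl member, -0.44 e, and that at the transition state of the methoxy member, -0.45 e, are about the same.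

Where does the step end? Each member closes the five-membered ring drawn on the right of its reaction. For that whole step, the reaction energy in electronic energy between the separate, relaxed molecules of the two sides at ωB97M-V/def2-TZVP//B3LYP-D3(BJ)/def2-SVP in the gas phase for the dimethoxyboryl member, -63.6 kcal/mol, is higher than that for the methoxy member, -73.9 kcal/mol.

Does the N1-C9 distance at the transition state go along with the barrier here?

In this pair the lower barrier in electronic energy above the separated molecules at ωB97M-V/def2-TZVP//B3LYP-D3(BJ)/def2-SVP in the gas phase goes with the shorter N1-C9 distance at the transition state.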